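Before any energy, what do the structures themselves show? Start from the drawing, `C[C:9](/[CH:1]=[CH:5]/c1cccc(Cl)c1)=[N+:8]=[N-:2]>>C[C:9]1=[CH:1][C@@H:5](c2cccc(Cl)c2)[N:2]=[N:8]1`, and ask what sits where. N2 is the end of the diazo group and has a formal negative charge, and N8 beside it has a formal positive charge. C9, bonded to N8, bears a methyl group. C1 is a CH that joins C9 to C5, and C5 carries a phenyl ring with chlorine at its meta position.

The step drawn here, read from left to right, is a 1,5-electrocyclisation of a vinyldiazo compound to a 3H-pyrazole.

One bond forms, C5-N2. C1-C9 rises to a double bond, and C5-C1 and C9-N8 drop to single bonds. The product holds a ring of five atoms. What has to be known now? How high is the saddle point? Is its barrier one number or several, and what does each number count?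

What follows is electronic energy at ωB97M-V/def2-TZVP on geometries from B3LYP-D3(BJ)/def2-SVP in the gas phase, with each barrier counted from the minimum at the reactant end of the path, wherever nothing else is named. Counted that way, the step has a barrier that comes to 22.6 kcal/mol above the minimum at the reactant end of the path, in electronic energy at ωB97M-V/def2-TZVP//B3LYP-D3(BJ)/def2-SVP in the gas phase. That is a bare electronic number. What changes once zero-point energy enters? The step then has a barrier that comes to 21.7 kcal/mol above the minimum at the reactant end of the path, in electronic energy with zero-point energy at ωB97M-V/def2-TZVP//B3LYP-D3(BJ)/def2-SVP in the gas phase. And in enthalpy? The calculation arrives at a barrier that comes to 20.9 kcal/mol above the minimum at the reactant end of the path, in enthalpy at ωB97M-V/def2-TZVP//B3LYP-D3(BJ)/def2-SVP in the gas phase. Does the level used for the geometries see a shift of its own? At B3LYP-D3(BJ)/def2-SVP in the gas phase, enthalpy in place of electronic energy lowers the barrier, counted from the minimum at the reactant end of the path, by 1.7 kcal/mol.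

Free energy comes next, and it asks for two further choices: how the low modes are treated, and which standard state applies. With every mode harmonic, the saddle point stands at a barrier that comes to 23.5 kcal/mol above the minimum at the reactant end of the path, in free energy (harmonic, 1 atm) at ωB97M-V/def2-TZVP//B3LYP-D3(BJ)/def2-SVP in the gas phase. The other treatment gives a barrier that comes to 22.8 kcal/mol above the minimum at the reactant end of the path, in free energy (low modes after Grimme, 1 atm) at ωB97M-V/def2-TZVP//B3LYP-D3(BJ)/def2-SVP in the gas phase. A standard state fixes the reference concentration or pressure of each species, and for a dissolved species that reference is a fixed molar concentration. Does that reference move the number? The harmonic treatment gives a barrier that comes to 23.5 kcal/mol above the minimum at the reactant end of the path, in free energy (harmonic, 1 M) at ωB97M-V/def2-TZVP//B3LYP-D3(BJ)/def2-SVP in the gas phase. The other treatment gives a barrier that comes to 22.8 kcal/mol above the minimum at the reactant end of the path, in free energy (low modes after Grimme, 1 M) at ωB97M-V/def2-TZVP//B3LYP-D3(BJ)/def2-SVP in the gas phase.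

One question remains: where does the step lead? The step shows a reaction energy that comes to -12.8 kcal/mol between the minima at the two ends of the path, in electronic energy at ωB97M-V/def2-TZVP//B3LYP-D3(BJ)/def2-SVP in the gas phase. The same step shows a reaction energy that comes to -2.4 kcal/mol between the minima at the two ends of the path, in electronic energy at B3LYP-D3(BJ)/def2-SVP in the gas phase.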